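Which bonds have to be made and which broken in `CC[O:6][C:8]1(CC(C)C)[N:2]=[N:5]1>>CC[O:6][C:8]CC(C)C.[N:2]#[N:5]`?

As drawn, from left to right, this step is a loss of dinitrogen from a diazirine to a carbene.

The bonds that have to break are C8-N2 and C8-N5. No pair of atoms that stands unbonded in the reactant is bonded in the products.

What is the reactant? It is a three-membered ring of C8, N2 and N5, with a double bond between the two nitrogens. C8 is the one carbon of the ring. It carries an ethoxy group, bonded through O6, and an isobutyl group, bonded through its methylene carbon. N2 and N5 carry neither a substituent nor a hydrogen, and the drawing shows no formal charge on any atom.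

What is new in the products? N2-N5 rises to a triple bond, and these two atoms now form a separate dinitrogen molecule. The ring is gone, and C8 now bears only O6 and the methylene carbon of the isobutyl group.

Geometries from B3LYP-D3(BJ)/def2-SVP; on them electronic energies in the gas phase, barriers from the reactant at its lowest located minimum. 30.5 kcal/mol at M06-2X/def2-TZVP, 28.5 kcal/mol at ωB97M-V/def2-TZVP: this step's barrier moves by -2.0 kcal/mol between the two. Among the 106 steps of its class computed alike the median move is -2.1 kcal/mol; between -2.4 kcal/mol and -1.8 kcal/mol lie eight of ten: this step lies inside that span. The barrier at ωB97M-V/def2-TZVP of a next step computed alike is estimated by its barrier at M06-2X/def2-TZVP with the class's median added, give or take 0.3 kcal/mol: for eight of ten or more of the counted steps the allowance was enough. This step's own barriers, 30.5 kcal/mol at M06-2X/def2-TZVP and 28.5 kcal/mol at ωB97M-V/def2-TZVP, differ by 2.0 kcal/mol; with the median added the sum reads 28.4 kcal/mol and misses by 0.1 kcal/mol: within the allowance. This step is one of the 106 steps counted.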